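Student: How close can someone come to the barrier and the transition state of this cyano shift from the drawing alone?

Let me begin with what the forecaster had and what it lacked. It had the two structures, the reactant `C/[C:5]([C:9]#N)=[N:1]/[CH:3]=[CH2:4]` and the product `C[C-:5]=[N+:1]=[CH:3][CH2:4][C:9]#N`, the list of bonds that change, and the method to be used. It had no energy, no length and no bond order from the calculation.

The drawing itself is plain enough. In the reactant the cyano carbon C9 sits on C5, which also bears a methyl group and is doubly bonded to N1. N1 carries the vinyl group made of C3 and C4. In the product C9 is attached to C4, C5 bears a formal negative charge and N1 a formal positive one. C4-C9 forms. C5-C9 breaks.

Now the reasoning. The forecaster judged that the charge-separated product should lie above the neutral reactant in energy. From that it inferred that the transition state would look like the product and would come late on the path. The new bond was therefore expected to be largely made at that point, while the old bond was expected to be stretched to a greater length than the new one. On the barrier, the forecaster argued that the chain would have to bring its two ends near each other and would give up conjugation in doing so. It thought that the methyl group would do little for the negative charge growing on C5, and that the cyano group would stabilise nothing once it had moved. With a product expected to be costly as well, the forecaster concluded that the climb should be a hard one.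

Then comes the calculation, and geometry is the place to start. At the reactant end, the bond that must go appears as C5-C9 measuring 1.46 Å at the reactant end of the path. The optimised saddle point has C4-C9 measuring 1.56 Å at the transition state. On that distance, the forecast of 2.05 Å for C4-C9 was 0.49 Å too long. The departing bond appears there as C5-C9 measuring 2.01 Å. The forecast of 2.25 Å for C5-C9 was 0.24 Å too long.

Lengths are one way of asking how far each bond has come; bond orders are another. A word on definitions: bond orders are Wiberg bond orders in the IAO basis and charges are IAO charges, at B3LYP-D3(BJ)/def2-SVP. By that count, C4-C9 has made 87% of its change in bond order at the transition state, and C5-C9 has made 62% of its change in bond order. Over both bonds, on average the two forming and breaking bonds stand at 74% of their change in bond order. As to where the saddle point lies on the path, the blind forecast that the transition state would be late holds: the saddle point is late.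

What remains is the height of the climb, and it needs a convention: barriers are counted from the minimum at the reactant end of the path; unless something else is named they are given in electronic energy, in the gas phase, at M06-2X/def2-TZVP//B3LYP-D3(BJ)/def2-SVP. For the whole step, the computed endpoints yield a reaction energy of 25.7 kcal/mol in electronic energy between the minima at the two ends of the path at M06-2X/def2-TZVP//B3LYP-D3(BJ)/def2-SVP in the gas phase. For the climb itself the result is a barrier of 56.3 kcal/mol in electronic energy above the minimum at the reactant end of the path at M06-2X/def2-TZVP//B3LYP-D3(BJ)/def2-SVP in the gas phase. Set against that number, the blind forecast of 45.0 kcal/mol for the barrier in electronic energy above the minimum at the reactant end of the path at M06-2X/def2-TZVP//B3LYP-D3(BJ)/def2-SVP in the gas phase was 11.3 kcal/mol too low.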